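The groups at the reacting atoms are a boron-nitrogen pair on one molecule and an aldehyde group on the other, as the drawn reaction has them: `[BH3-:7][NH3+:3].FC(F)(F)c1ccc(C[CH:2]=[O:5])cc1>>[BH2:7][NH2:3].FC(F)(F)c1ccc(C[CH2:2][OH:5])cc1`. As drawn, from left to right, this step is a transfer of two hydrogens from an amine borane to a carbonyl group. On the reactant side, the amine borane `[BH3-:7][NH3+:3]` has three hydrogens on each of its two central atoms; H3 is one of those on N3 and H7 one of those on B7, and the drawing puts a formal positive charge on N3 and a formal negative charge on B7. Its partner `[O:5]=[CH:2]Cc1ccc(C(F)(F)F)cc1` is an aldehyde: C2 bears one hydrogen and a double bond to O5, and its remaining bond goes to a methylene group that links it to a benzene ring with a trifluoromethyl group in the para position. On the product side, `[BH2:7][NH2:3]` is the aminoborane, with two hydrogens on N3, two on B7 and neither formal charge. Beside it stands `[OH:5][CH2:2]Cc1ccc(C(F)(F)F)cc1`, a primary alcohol with its hydroxyl group on C2. H3-N3 breaks and H3-O5 forms, which places the hydrogen from nitrogen on oxygen. B7-H7 breaks and H7-C2 forms, which places the hydrogen from boron on carbon. C2-O5 drops to a single bond. Counted as drawn, C2 has three neighbours on the reactant side and four on the product side, while B7 and N3 each have four and then three.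

Both reaction energies are differences between the separate, relaxed molecules of the two sides, product side less reactant side; the class is one in which two molecules become two others; a single level serves throughout, B3LYP-D3(BJ)/def2-SVP in the gas phase, for geometries and harmonic frequencies too. This step's reaction energy is -24.0 kcal/mol in electronic energy and -22.1 kcal/mol with zero-point energy: a correction of +1.9 kcal/mol. The correction is a change in zero-point energy, the energy that every vibration keeps even at absolute zero: the product side's less the reactant side's. Taking every class together, over 2,071 computed steps in which two molecules become two others, none larger than 23 non-hydrogen atoms, the middle one of the corrections is +1.2 kcal/mol; four in five stay between -0.2 kcal/mol and +1.8 kcal/mol; so a step of no known class is estimated by its electronic reaction energy plus 1.2 kcal/mol, with 1.4 kcal/mol as the margin. A step run backwards has the opposite correction, though, so that estimate holds only for steps like those counted. For the 296 steps counted in this class alone the correction has a median of +1.7 kcal/mol and spans +1.1 kcal/mol to +2.2 kcal/mol in four cases of five; this step's own correction lies inside that range. The finer rule puts the reaction energy with zero-point energy of a further step of the class at its electronic reaction energy plus 1.7 kcal/mol, margin 0.6 kcal/mol, that range's farthest reach from its median; what the margin covers is the correction's spread, not the error of a reaction energy. For this step the coarser estimate is -22.8 kcal/mol, the computed value -22.1 kcal/mol: 0.7 kcal/mol away, inside the coarser rule's margin of 1.4 kcal/mol. With the class's median instead, -24.0 kcal/mol plus 1.7 kcal/mol makes -22.3 kcal/mol, 0.2 kcal/mol away from the computed -22.1 kcal/mol, inside the class's margin of 0.6 kcal/mol; of the two the class's rule lands nearer.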